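Notes to self on the cycloaddition of `FC(F)(F)[C:7]([CH:4]=[CH2:1])=[O:3]` with `C1C[CH:2]=[CH:6]1`. Start with what is drawn. In the enone, C7 carries the trifluoromethyl group and is doubly bonded to O3; C7 is also joined to C4, and C4 is doubly bonded to the terminal methylene C1. The four atoms O3, C7, C4 and C1 make up a chain with alternating double and single bonds. In the other molecule, C2 and C6 are the two alkene carbons of a four-membered ring, each bearing one hydrogen, and the two remaining ring members are methylene groups.

The whole change is `FC(F)(F)[C:7]([CH:4]=[CH2:1])=[O:3].C1C[CH:2]=[CH:6]1>>FC(F)(F)[C:7]1=[CH:4][CH2:1][C@@H:6]2CC[C@@H:2]2[O:3]1`. Two bonds form: C1-C6 is a new bond between carbons, and O3-C2 is a new bond from oxygen to carbon. C4-C7 rises to a double bond. C1-C4 drops to a single bond, C7-O3 drops to a single bond, and C6-C2 drops to a single bond. The product `FC(F)(F)C1=CC[C@@H]2CC[C@@H]2O1` has a six-membered ring containing oxygen, fused to the four-membered ring.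

The fork: both paths make the same bonds and give the same drawn product. They go by the names exo and endo, and in each the reacting atoms form a ring of six atoms at the transition state.

What would one say from the structures alone? The forecaster reasoned that in the endo arrangement the ring methylenes would lie near the chain of the enone and give weak attractive contacts. It thought that the trifluoromethyl group would get in the way of this arrangement very little. In the exo arrangement those contacts should be missing, and the forecaster judged that the openness gained there would buy almost nothing in return. The forecaster expected that the endo path would have the lower barrier, by a small margin.

Convention for everything below: energies are given in electronic energy at ωB97M-V/def2-TZVP//B3LYP-D3(BJ)/def2-SVP in the gas phase, unless something else is named, and a barrier is counted from the separated molecules. The blind forecast that the endo path would have the lower barrier holds: the barrier in electronic energy above the separated molecules at ωB97M-V/def2-TZVP//B3LYP-D3(BJ)/def2-SVP in the gas phase on the endo path, 15.3 kcal/mol, is lower than that on the exo path, 16.5 kcal/mol. As for the size of the difference, the blind forecast of 1.5 kcal/mol for the gap by which the endo path would lie below the other, both barriers taken in electronic energy above the separated molecules at ωB97M-V/def2-TZVP//B3LYP-D3(BJ)/def2-SVP in the gas phase, came out 0.3 kcal/mol too large, which counts as a hit.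

Now each path in turn. The optimised exo saddle point shows C1-C6 at 2.10 Å and O3-C2 at 2.22 Å at the exo transition state. A note on definitions: the bond orders are of Wiberg's kind, in the IAO basis, at B3LYP-D3(BJ)/def2-SVP. With that in hand, on average the two forming bonds stand at 34% of their change in bond order at the exo transition state, and C1-C6 is further along than O3-C2 at the exo transition state. The same structure has a synchronicity of 0.75 at the exo transition state.

The endo saddle point shows C1-C6 at 2.05 Å and O3-C2 at 2.30 Å at the endo transition state. Here too on average the two forming bonds stand at 34% of their change in bond order, and at the endo transition state, C1-C6 is further along than O3-C2. It comes with a synchronicity of 0.70 at the endo transition state. For my own orientation on the reaction coordinate, the transition state is early in both paths.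

The verdict from the common zero: the barrier in electronic energy above the separated molecules at ωB97M-V/def2-TZVP//B3LYP-D3(BJ)/def2-SVP in the gas phase of the endo path lies 1.2 kcal/mol below that of the exo path. In the calculation, the endo path is favoured over the exo path, of the paths computed.

The product side is shared, and the reaction energy in electronic energy between the separate, relaxed molecules of the two sides at ωB97M-V/def2-TZVP//B3LYP-D3(BJ)/def2-SVP in the gas phase on the exo path, -39.5 kcal/mol, and that on the endo path, -39.5 kcal/mol, are about the same.

Next, what sets the two saddle points apart, one question at a time. For the carbon-carbon contact, C1-C6 at the endo transition state, 2.05 Å, is shorter than that bond at the exo transition state, 2.10 Å. For the oxygen-carbon contact, O3-C2 at the endo transition state, 2.30 Å, is longer than that bond at the exo transition state, 2.22 Å. For the progress of the two new bonds, the mean share of their change in bond order that the two forming bonds have made at the exo transition state, 34%, and that at the endo transition state, 34%, are about the same.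

A side check with the energies of the geometry's own method: the barrier in electronic energy above the separated molecules at B3LYP-D3(BJ)/def2-SVP in the gas phase on the exo path, 9.9 kcal/mol, is higher than that on the endo path, 8.5 kcal/mol.

Which way does the O3-C2 distance at the transition state go with the barrier?

In this pair the lower barrier in electronic energy above the separated molecules at ωB97M-V/def2-TZVP//B3LYP-D3(BJ)/def2-SVP in the gas phase goes with the longer O3-C2 distance at the transition state.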